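`CC(C)C[C:5]1=[C:2](Cl)[CH2:7][O:8][C:9](=O)[CH2:3]1>>CC(C)C[C:5]([C:2](Cl)=[CH2:7])=[CH2:3].O=[C:9]=[O:8]`

`O=[C:9]1[CH2:3][C:5](c2cccc(Cl)c2)=[C:2](Cl)[CH2:7][O:8]1>>O=[C:9]=[O:8].Clc1cccc([C:5](=[CH2:3])[C:2](Cl)=[CH2:7])c1`

The two reactions shown share their class: either one, taken from left to right as drawn, is a retro-hetero-Diels-Alder loss of carbon dioxide from a 3,6-dihydro-2-pyranone to a diene.

Common to the isobutyl member and the 3-chlorophenyl member is the ring on the left-hand side: one six-membered ring holding a carbonyl group, a ring oxygen and a carbon-carbon double bond. In ring order, C5 is double-bonded to C2, which bears a chlorine; C2 is joined to the methylene carbon C7, C7 to O8, O8 to the carbonyl carbon C9, and C9 to the methylene carbon C3, itself bonded to C5. The right-hand side of each member holds two separate molecules: carbon dioxide, built from C9, O8 and the carbonyl oxygen, and an open-chain diene whose carbon backbone runs C3, C5, C2, C7. Two bonds break, C3-C9 and C7-O8, and the ring is gone on the right-hand side. C3-C5 rises to a double bond, C2-C7 rises to a double bond, and O8-C9 rises to a double bond; C5-C2 drops to a single bond. The one group changed from member to member is the substituent on C5: an isobutyl group in the isobutyl member, a 3-chlorophenyl group in the 3-chlorophenyl member. On the left-hand side it sits on a ring carbon of the double bond, an atom whose bonds change, next to C3, one end of the broken C3-C9. On the right-hand side it sits on C5 as an inner carbon of the diene, between the two carbon-carbon double bonds.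

The four reaction energies are electronic energies, computed for the gas phase; the four numbers rest on the structures optimised at B3LYP-D3(BJ)/def2-SVP; a reaction energy is, for both members, the difference between the separate, relaxed molecules of the two sides, left-hand side subtracted from right-hand side; a difference of 1.0 kcal/mol or less is too close to call; above that, the lower reaction energy is the more negative or less positive one.

The isobutyl member has a reaction energy of 0.6 kcal/mol at B3LYP/def2-SVP, the 3-chlorophenyl member one of -1.2 kcal/mol; the two differ by 1.8 kcal/mol, with the 3-chlorophenyl member the lower.

At B3LYP-D3(BJ)/def2-SVP, 4.9 kcal/mol is computed as the reaction energy of the isobutyl member, 3.0 kcal/mol as that of the 3-chlorophenyl member; the two differ by 1.9 kcal/mol, with the 3-chlorophenyl member the lower.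

Subtracting the isobutyl member's reaction energy from the 3-chlorophenyl member's gives the energy of a formal exchange: the 3-chlorophenyl member's reaction forwards, the isobutyl member's backwards.

The shifts from B3LYP/def2-SVP to B3LYP-D3(BJ)/def2-SVP are +4.3 kcal/mol (the isobutyl member) and +4.2 kcal/mol (the 3-chlorophenyl member); with its sign, the difference is -1.8 kcal/mol before and -1.9 kcal/mol after the change, 0.1 kcal/mol apart.

From 306 reactions of this class 387 pairs were formed and counted: the median sizes are 4.5 kcal/mol for the shift of a reaction energy and 0.4 kcal/mol for the change of a difference; in eight pairs out of ten the change stays at 0.9 kcal/mol or less; a lower member can be named at B3LYP/def2-SVP in 276 pairs: at B3LYP-D3(BJ)/def2-SVP the same member is lower in 258, the other in none, and the call is too close in 18; that count includes this pair.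

If a further pair from the class is to be judged, the difference at B3LYP/def2-SVP serves as the estimate at B3LYP-D3(BJ)/def2-SVP, to within 0.9 kcal/mol eight times out of ten; the lower member stays the lower in 258 of 276 pairs that can be ranked; the 0.4 kcal/mol of a difference compares with 4.5 kcal/mol for a reaction energy on its own: at least double; agreement between the two settings is counted; the accuracy of either level is a separate matter.

Held against that rule, this pair's difference changes by 0.1 kcal/mol, within the rule's 0.9 kcal/mol; at B3LYP/def2-SVP as at B3LYP-D3(BJ)/def2-SVP, the lower reaction energy belongs to the 3-chlorophenyl member.

How often such an estimate holds was counted on some computed cases of the class; for further cases it may hold less often.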